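Student: What happens between these two molecules, and what margin do I keep on the barrier of a further reaction of the same class?

Tutor: Let us take it slowly and begin with the groups on the reacting atoms in the step as drawn: `CCC(=O)c1ccc([C:9]#[N+:8][S-:5])cc1.Cl[C:6]#[CH:2]>>CCC(=O)c1ccc(-[c:9]2[n:8][s:5][cH:2][c:6]2Cl)cc1`. The step drawn here, read from left to right, is a 1,3-dipolar cycloaddition of a nitrile sulfide to an alkyne. In the first molecule, C9 carries a benzene ring, and the ring position opposite C9 carries a ketone with an ethyl group on its carbonyl carbon. C9 is joined by a triple bond to N8, which bears a formal positive charge. N8 is joined to S5, which bears a formal negative charge and ends the chain. Neither N8 nor S5 carries any further group. The partner is an alkyne of two carbons: C6 carries a chlorine atom, C2 carries a hydrogen atom, and a triple bond joins the two. The chain of three atoms therefore has an aryl-bearing carbon at one end and a bare sulfur at the other, and the alkyne has two different ends.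

Now the changes. Two bonds form. C9-C6 joins the aryl-bearing carbon of the chain to the chlorine-bearing carbon of the alkyne. S5-C2 joins the sulfur to the hydrogen-bearing carbon. C9-N8 and C6-C2, each drawn triple on the left, are drawn as ring bonds on the right. Every atom of both molecules stays in the product.

The product holds one new five-membered ring, with sulfur and nitrogen side by side in it. In that ring, C9 bears the benzene ring, C6 bears the chlorine and C2 bears the hydrogen, while N8 and S5 bear no substituent.

In this class two molecules meet at the saddle point; level, geometries and harmonic frequencies: B3LYP-D3(BJ)/def2-SVP, gas phase; both barriers count from the separated molecules. Zero-point energy is what a molecule's vibrations keep at absolute zero; a barrier takes in its change from starting point to saddle point. 8.6 kcal/mol in electronic energy, 8.9 kcal/mol with zero-point energy: a correction of +0.3 kcal/mol. Four in five of 337 counted reactions of the class show a correction from +0.3 kcal/mol to +0.8 kcal/mol, median +0.5 kcal/mol. A margin of 0.3 kcal/mol around the electronic barrier plus 0.5 kcal/mol took in at least four in five of these reactions: keep it for a further reaction. Here: 9.1 kcal/mol by the sum, 8.9 kcal/mol by the calculation: 0.2 kcal/mol apart, inside the margin.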